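`COc1cc[n:4][c:6]([N:8]=[N+:1]=[N-:9])c1`

A: Start with what sits around the reacting atoms. The azide group stands on C6, and C6 is the ring carbon directly bonded to the ring nitrogen N4. A methoxy group sits on the ring carbon across from N4. The step as drawn is `COc1cc[n:4][c:6]([N:8]=[N+:1]=[N-:9])c1>>COc1cc[n:4]2[c:6](c1)[n:8][n:1][n:9]2`.

B: Which new bond does the drawing ask for?

A: The end nitrogen of the azide group, N9, reaches the ring nitrogen, so N4-N9 forms. A five-membered ring of N4, C6, N8, N1 and N9 closes onto the six-membered ring. As drawn, from left to right, this step is an azide-tetrazole ring closure.

B: Where do the structures behind your energies come from?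

A: The saddle point and the minima on both sides were optimised at B3LYP-D3(BJ)/def2-SVP. Every other level we take up is a single point on those geometries.

B: Then the questions are open. How high is the saddle point, which side of the step lies lower, and how far do the answers differ from level to level?

A: Unless something else is named, an energy here is an electronic energy at B3LYP-D3(BJ)/def2-SVP in the gas phase, and a barrier is counted from the reactant at its lowest located minimum. For the height, the calculation has a barrier of 20.1 kcal/mol in electronic energy above the reactant at its lowest located minimum at B3LYP-D3(BJ)/def2-SVP in the gas phase. For the two sides, the step comes with a 1.4 kcal/mol reaction energy in electronic energy between the separate, relaxed molecules of the two sides at B3LYP-D3(BJ)/def2-SVP in the gas phase.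

B: On to the next level. What stands there?

A: The height comes out as a barrier of 20.7 kcal/mol in electronic energy above the reactant at its lowest located minimum at B3LYP/def2-SVP//B3LYP-D3(BJ)/def2-SVP in the gas phase. The two sides carry a 2.1 kcal/mol reaction energy in electronic energy between the separate, relaxed molecules of the two sides at B3LYP/def2-SVP//B3LYP-D3(BJ)/def2-SVP in the gas phase. In electronic energy in the gas phase, the change from B3LYP-D3(BJ)/def2-SVP to B3LYP/def2-SVP//B3LYP-D3(BJ)/def2-SVP moves the barrier, counted from the reactant at its lowest located minimum, by 0.7 kcal/mol, which counts as about the same.

B: And the one after that? How high is the saddle point there, and where do the two sides stand?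

A: The calculation now yields a barrier of 22.1 kcal/mol in electronic energy above the reactant at its lowest located minimum at M06-2X/6-311+G(d,p)//B3LYP-D3(BJ)/def2-SVP in the gas phase. The step itself comes with a -2.3 kcal/mol reaction energy in electronic energy between the separate, relaxed molecules of the two sides at M06-2X/6-311+G(d,p)//B3LYP-D3(BJ)/def2-SVP in the gas phase. In electronic energy in the gas phase, the change from B3LYP-D3(BJ)/def2-SVP to M06-2X/6-311+G(d,p)//B3LYP-D3(BJ)/def2-SVP raises the barrier, counted from the reactant at its lowest located minimum, by 2.0 kcal/mol.

B: That leaves two levels. What does the first of them give?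

A: Its height is a barrier of 20.5 kcal/mol in electronic energy above the reactant at its lowest located minimum at ωB97X-D/6-311+G(d,p)//B3LYP-D3(BJ)/def2-SVP in the gas phase. For the two sides there is a -3.1 kcal/mol reaction energy in electronic energy between the separate, relaxed molecules of the two sides at ωB97X-D/6-311+G(d,p)//B3LYP-D3(BJ)/def2-SVP in the gas phase. In electronic energy in the gas phase, the change from B3LYP-D3(BJ)/def2-SVP to ωB97X-D/6-311+G(d,p)//B3LYP-D3(BJ)/def2-SVP moves the barrier, counted from the reactant at its lowest located minimum, by 0.4 kcal/mol, which counts as about the same.

B: And the last one on our way through?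

A: There the saddle point stands at a barrier of 21.4 kcal/mol in electronic energy above the reactant at its lowest located minimum at ωB97X-D/def2-TZVP//B3LYP-D3(BJ)/def2-SVP in the gas phase. The two sides show a -2.9 kcal/mol reaction energy in electronic energy between the separate, relaxed molecules of the two sides at ωB97X-D/def2-TZVP//B3LYP-D3(BJ)/def2-SVP in the gas phase. In electronic energy in the gas phase, the change from B3LYP-D3(BJ)/def2-SVP to ωB97X-D/def2-TZVP//B3LYP-D3(BJ)/def2-SVP raises the barrier, counted from the reactant at its lowest located minimum, by 1.3 kcal/mol.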